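The enal `C[Si](C)(C)/[C:7](=[C:4](\C)[CH3:6])[CH:9]=[O:5]` carries two groups on C7: a trimethylsilyl group and a formyl group, whose carbon is C9 and whose oxygen is O5. C7 is joined by a drawn double bond to C4, and C4 bears two methyl groups, one of them C6, which holds H6. The atoms C6, C4, C7, C9 and O5 thus form a chain with a methyl carbon at one end and the carbonyl oxygen at the other. The step as drawn is `C[Si](C)(C)/[C:7](=[C:4](\C)[CH3:6])[CH:9]=[O:5]>>C[Si](C)(C)/[C:7]([C:4](C)=[CH2:6])=[CH:9]/[OH:5]`. H6 leaves C6 and arrives on O5: the H6-C6 bond breaks and the H6-O5 bond forms. In the same step C6-C4 rises to a double bond, C4-C7 drops to a single bond, C7-C9 rises to a double bond and C9-O5 drops to a single bond. As drawn, from left to right, this step is a [1,5] sigmatropic shift of hydrogen from a methyl group, cis to the carbonyl group, to the oxygen of an enone or enal, giving a dienol.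

How high is the barrier of this shift? Which kind of energy does that number refer to, and from which point is it counted? The level is ωB97M-V/def2-TZVP//B3LYP-D3(BJ)/def2-SVP in the gas phase, the energies are given in electronic energy and a barrier is counted from the reactant at its lowest located minimum, unless something else is named. On this convention the step has a 26.5 kcal/mol barrier at ωB97M-V/def2-TZVP//B3LYP-D3(BJ)/def2-SVP in the gas phase, in electronic energy, above the reactant at its lowest located minimum.

The next kind of energy adds the zero-point term, and the calculation then arrives at a 23.8 kcal/mol barrier at ωB97M-V/def2-TZVP//B3LYP-D3(BJ)/def2-SVP in the gas phase, in electronic energy with zero-point energy, above the reactant at its lowest located minimum. The enthalpy of activation is the difference in enthalpy between the transition state and the reactant, the heat taken up at constant pressure in reaching the saddle point. In this kind of energy the step shows a 23.2 kcal/mol barrier at ωB97M-V/def2-TZVP//B3LYP-D3(BJ)/def2-SVP in the gas phase, in enthalpy, above the reactant at its lowest located minimum. Free energy brings a 24.6 kcal/mol barrier at ωB97M-V/def2-TZVP//B3LYP-D3(BJ)/def2-SVP in the gas phase, in free energy (harmonic, 1 atm), above the reactant at its lowest located minimum. A separate treatment of the low modes brings a 24.3 kcal/mol barrier at ωB97M-V/def2-TZVP//B3LYP-D3(BJ)/def2-SVP in the gas phase, in free energy (low modes after Grimme, 1 atm), above the reactant at its lowest located minimum. What does the standard state do? The harmonic treatment at the other standard state yields a 24.6 kcal/mol barrier at ωB97M-V/def2-TZVP//B3LYP-D3(BJ)/def2-SVP in the gas phase, in free energy (harmonic, 1 M), above the reactant at its lowest located minimum, and the treatment of low modes yields a 24.3 kcal/mol barrier at ωB97M-V/def2-TZVP//B3LYP-D3(BJ)/def2-SVP in the gas phase, in free energy (low modes after Grimme, 1 M), above the reactant at its lowest located minimum. Two shifts of the barrier complete the comparison of kinds. At B3LYP-D3(BJ)/def2-SVP in the gas phase, electronic energy with zero-point energy in place of electronic energy lowers the barrier, counted from the reactant at its lowest located minimum, by 2.7 kcal/mol. Likewise, at B3LYP-D3(BJ)/def2-SVP in the gas phase, enthalpy in place of electronic energy lowers the barrier, counted from the reactant at its lowest located minimum, by 3.3 kcal/mol.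

From where is the barrier counted? The step starts from one molecule, so the count involves no complex of two partners. The path has a minimum at its reactant end, and that minimum is a starting point of its own. Counted from there, the step has a 26.5 kcal/mol barrier at ωB97M-V/def2-TZVP//B3LYP-D3(BJ)/def2-SVP in the gas phase, in electronic energy, above the minimum at the reactant end of the path.

The path ends at the dienol `C=C(C)/C(=C\O)[Si](C)(C)C`. The step has a reaction energy of 5.5 kcal/mol at B3LYP-D3(BJ)/def2-SVP in the gas phase, in electronic energy, between the minima at the two ends of the path. The path shows a reaction energy of 3.5 kcal/mol at ωB97M-V/def2-TZVP//B3LYP-D3(BJ)/def2-SVP in the gas phase, in electronic energy, between the minima at the two ends of the path.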